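Let us put the step on the board: `Br[c:1]1o[cH:5][cH:9][cH:2]1.COC(=O)OC[CH:7]=[O:6]>>COC(=O)OC[C@H:7]1[C@:1]2(Br)O[C@@H:5]([CH:9]=[CH:2]2)[O:6]1`. On the left, bromine sits on C1, one of the two ring carbons next to the furan oxygen, and C5, the other one, carries only hydrogen. Also on the left, C7 is the aldehyde carbon, double-bonded to O6, and its neighbour is a methylene that carries the carbonate group. C1-C7 forms and C5-O6 forms. C2-C9 rises to a double bond, C1-C2 and C9-C5 drop to single bonds, and C7-O6 drops to a single bond.

As drawn, from left to right, this step is a hetero-Diels-Alder reaction of a diene with a heterodienophile.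

The forecaster reasoned that the furan ring would lose a stabilisation that the new sigma bonds would repay only in part. It reasoned that the carbon-oxygen double bond would be a costly one to consume. The forecaster concluded that the barrier would be typical of an unactivated carbonyl adding to a furan. The product was expected to lie above the starting molecules, since a strong carbonyl bond would be traded for weaker single bonds.

Now the climb itself. Here the level is ωB97M-V/def2-TZVP//B3LYP-D3(BJ)/def2-SVP in the gas phase, energies are told in electronic energy and a barrier is measured from the separated molecules, save where something else is named. For the saddle point, the calculation gives a 20.2 kcal/mol barrier at ωB97M-V/def2-TZVP//B3LYP-D3(BJ)/def2-SVP in the gas phase, in electronic energy, above the separated molecules. The blind forecast of 32.0 kcal/mol for the barrier in electronic energy above the separated molecules at ωB97M-V/def2-TZVP//B3LYP-D3(BJ)/def2-SVP in the gas phase came out 11.8 kcal/mol too high.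

We now go through the kinds of energy. Next on the board stands a 21.9 kcal/mol barrier at ωB97M-V/def2-TZVP//B3LYP-D3(BJ)/def2-SVP in the gas phase, in electronic energy with zero-point energy, above the separated molecules. The enthalpy of activation is the heat content of the saddle point minus that of the separated molecules, with zero-point and thermal vibrational energy counted in. For this kind we write a 21.1 kcal/mol barrier at ωB97M-V/def2-TZVP//B3LYP-D3(BJ)/def2-SVP in the gas phase, in enthalpy, above the separated molecules. Free energy comes next, with a 36.1 kcal/mol barrier at ωB97M-V/def2-TZVP//B3LYP-D3(BJ)/def2-SVP in the gas phase, in free energy (harmonic, 1 atm), above the separated molecules. Treating the low modes differently, we have a 36.6 kcal/mol barrier at ωB97M-V/def2-TZVP//B3LYP-D3(BJ)/def2-SVP in the gas phase, in free energy (low modes after Grimme, 1 atm), above the separated molecules. A change of standard state brings us to a 34.2 kcal/mol barrier at ωB97M-V/def2-TZVP//B3LYP-D3(BJ)/def2-SVP in the gas phase, in free energy (harmonic, 1 M), above the separated molecules. Its counterpart for the low modes is a 34.8 kcal/mol barrier at ωB97M-V/def2-TZVP//B3LYP-D3(BJ)/def2-SVP in the gas phase, in free energy (low modes after Grimme, 1 M), above the separated molecules.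

Now the level of theory. Level after level on the same structures (the saddle point and the minima on both sides, from B3LYP-D3(BJ)/def2-SVP), the barrier in electronic energy above the separated molecules in the gas phase reads 17.8 kcal/mol at B3LYP-D3(BJ)/def2-SVP, 15.0 kcal/mol at PBE0-D3(BJ)/def2-SVP, 18.0 kcal/mol at PBE0-D3(BJ)/def2-TZVP, 20.2 kcal/mol at ωB97X-D/def2-SVP and 20.2 kcal/mol at ωB97M-V/def2-TZVP. We take the shifts one at a time. To begin, with B3LYP-D3(BJ)/def2-SVP as the reference, PBE0-D3(BJ)/def2-SVP//B3LYP-D3(BJ)/def2-SVP gives a barrier, counted from the separated molecules, that is 2.8 kcal/mol lower, in electronic energy in the gas phase. Next, with B3LYP-D3(BJ)/def2-SVP as the reference, PBE0-D3(BJ)/def2-TZVP//B3LYP-D3(BJ)/def2-SVP moves the barrier, counted from the separated molecules, by no more than 0.2 kcal/mol, in electronic energy in the gas phase: the two values count as about the same. Finally, with B3LYP-D3(BJ)/def2-SVP as the reference, ωB97X-D/def2-SVP//B3LYP-D3(BJ)/def2-SVP gives a barrier, counted from the separated molecules, that is 2.4 kcal/mol higher, in electronic energy in the gas phase.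

That leaves where the step leads. On the energy of the whole step, the blind forecast of 3.0 kcal/mol for the reaction energy in electronic energy between the separate, relaxed molecules of the two sides at ωB97M-V/def2-TZVP//B3LYP-D3(BJ)/def2-SVP in the gas phase came out 6.7 kcal/mol too high. The step ends with a reaction energy of -3.7 kcal/mol at ωB97M-V/def2-TZVP//B3LYP-D3(BJ)/def2-SVP in the gas phase, in electronic energy, between the separate, relaxed molecules of the two sides. It also carries a reaction energy of 2.2 kcal/mol at ωB97M-V/def2-TZVP//B3LYP-D3(BJ)/def2-SVP in the gas phase, in electronic energy, between the minima at the two ends of the path. We note as well a reaction energy of 8.4 kcal/mol at B3LYP-D3(BJ)/def2-SVP in the gas phase, in electronic energy, between the minima at the two ends of the path.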